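`C[N+:3](C)([O-:4])[CH2:5]/[CH:1]=[CH:8]/c1ccccc1Cl`

In the reactant, the formally positive nitrogen N3 bears two methyl groups, the formally negative oxygen O4 and the methylene carbon C5, while C8, at the far end of the allyl unit, bears an ortho-chlorophenyl group. The reaction as drawn is `C[N+:3](C)([O-:4])[CH2:5]/[CH:1]=[CH:8]/c1ccccc1Cl>>C[N:3](C)[O:4][C@H:8](c1ccccc1Cl)[CH:1]=[CH2:5]`. The step drawn here, read from left to right, is a [2,3]-Meisenheimer rearrangement of an allylic amine oxide. The reactant `C[N+:3](C)([O-:4])[CH2:5]/[CH:1]=[CH:8]/c1ccccc1Cl` is neutral overall, and its double bond between C1 and C8 is drawn with the E geometry. The reacting atoms run as an open chain in this molecule: O4, N3, C5, C1, C8. The product `[CH2:5]=[CH:1][C@H:8]([O:4][N:3](C)C)c1ccccc1Cl` is a dimethylhydroxylamine with an allylic group on its oxygen. The new bond is C8-O4, which forms between the two ends of that chain. C5-N3 breaks in the same step, and the formal charges on N3 and O4 are gone on the product side. Along the carbon stretch of the chain, C1-C5 rises to a double bond and C8-C1 drops to a single bond, and C5 is now a terminal methylene carbon. C8, an alkene carbon in the reactant, is a stereocentre in the product, which is drawn as one enantiomer. The class is one in which one molecule becomes another; the level is B3LYP-D3(BJ)/def2-SVP in the gas phase, for geometries and harmonic frequencies too; for both reaction energies the reactant side's energy is taken off the product side's: a difference between the reactant and the product, each at its lowest located minimum. This step's reaction energy: -13.8 kcal/mol in electronic energy, -14.8 kcal/mol with zero-point energy; the correction is -1.0 kcal/mol. Zero-point energy is what vibrations hold even at absolute zero; as many molecules leave as entered, and what changes is how stiff the vibrations are. Leaving the class aside and counting all 14,077 computed steps in which one molecule becomes another, none larger than 26 non-hydrogen atoms, the median correction is 0.0 kcal/mol, four in five from -0.9 kcal/mol to +1.8 kcal/mol; without a class to go by, the estimate is the electronic reaction energy itself, give or take 1.8 kcal/mol. In this one class 33 steps are counted: median correction -0.7 kcal/mol, four fifths of them between -1.0 kcal/mol and -0.1 kcal/mol; this step's own correction lies at the lower end of that range. The reaction energy with zero-point energy of a further step of this class is estimated by its electronic reaction energy less 0.7 kcal/mol, the margin being 0.6 kcal/mol, that range's farthest reach from its median; the margins told here describe the correction's spread, not the reaction energy's accuracy. This step by the coarser rule: -13.8 kcal/mol unchanged, against -14.8 kcal/mol from the calculation, a gap of 1.0 kcal/mol, inside that rule's margin of 1.8 kcal/mol. The class's rule, worked likewise: -13.8 kcal/mol less 0.7 kcal/mol gives -14.5 kcal/mol, 0.3 kcal/mol from the computed -14.8 kcal/mol, inside the class's margin of 0.6 kcal/mol; on this step the class's rule is the closer of the two.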